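`Clc1ccccc1[C:9](=[O:1])[SiH3:5]>>Clc1ccccc1[C:9][O:1][SiH3:5]`

`c1coc([C:9](=[O:1])[SiH3:5])n1>>c1coc([C:9][O:1][SiH3:5])n1`

The two reactions shown share their class: either one, taken from left to right as drawn, is a 1,2-shift of silicon from carbon to oxygen in an acylsilane.

The single change in connectivity between the two sides of each reaction is the position of the silyl group: Si5 is bonded to C9 on the left-hand side and to O1 on the right-hand side. The left-hand side of the 2-chlorophenyl member and of the oxazol-2-yl member is an acylsilane, with C9 as the carbonyl carbon, double-bonded to O1. On the right-hand side of each, C9 has two neighbours, O1 and the ring, and carries no hydrogen, while O1 bridges C9 and Si5. In both reactions Si5-O1 is the new bond, Si5-C9 is lost, and C9-O1 drops to a single bond. The members differ in one group, the ring on C9. In the 2-chlorophenyl member it is a benzene ring, with chlorine on the ring carbon neighbouring the one bonded to C9. In the oxazol-2-yl member it is a five-membered ring of three carbons, one nitrogen and one oxygen, bonded to C9 through the ring carbon between nitrogen and oxygen. On both sides of both reactions this group stands directly on C9, an atom whose bonds change.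

The four numbers rest on the structures optimised at B3LYP-D3(BJ)/def2-SVP; for both members the reaction energy is taken between the reactant and the product, each at its lowest located minimum, right-hand side less left-hand side; neither the kind of energy nor the medium changes: each number is an electronic reaction energy in the gas phase; a difference of 1.0 kcal/mol or less is too close to call; above that, the lower reaction energy is the more negative or less positive one.

At M06-2X/def2-TZVP the 2-chlorophenyl member shows a reaction energy of 26.2 kcal/mol, the oxazol-2-yl member one of 27.8 kcal/mol: a difference of 1.6 kcal/mol, and the 2-chlorophenyl member lies lower.

The 2-chlorophenyl member's reaction energy at ωB97M-V/def2-TZVP amounts to 26.9 kcal/mol, the oxazol-2-yl member's to 28.7 kcal/mol: the 2-chlorophenyl member is lower in reaction energy by 1.8 kcal/mol.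

Run the oxazol-2-yl member's reaction forwards and the 2-chlorophenyl member's backwards, on paper: the energy of that exchange is the oxazol-2-yl member's reaction energy less the 2-chlorophenyl member's.

As the level changes, the 2-chlorophenyl member's reaction energy shifts by +0.7 kcal/mol, the oxazol-2-yl member's by +0.9 kcal/mol; the difference reads +1.6 kcal/mol at M06-2X/def2-TZVP and +1.8 kcal/mol at ωB97M-V/def2-TZVP and so changes by 0.2 kcal/mol.

For 98 counted pairs from 80 reactions of the class, 0.1 kcal/mol is the median size of a difference's change, 0.6 kcal/mol that of a reaction energy's shift; in eight pairs out of ten the change is 0.2 kcal/mol or less; ranking is possible at M06-2X/def2-TZVP for 47 pairs: at ωB97M-V/def2-TZVP the ranking comes out the same in 45, opposite in none, too close to call in 2; this pair was itself counted for the class.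

Given a further pair from this class, no correction is applied: the difference at M06-2X/def2-TZVP is taken over at ωB97M-V/def2-TZVP, and eight times out of ten that misses by 0.2 kcal/mol or less; the ranking is kept in 45 of 47 ranked pairs; one reaction energy alone shifts by 0.6 kcal/mol in the median, at least double the 0.1 kcal/mol of a difference; what is measured is the change of level, not the error of either level.

The rule, applied to this pair, misses by 0.2 kcal/mol, within the 0.2 kcal/mol allowed; the 2-chlorophenyl member stays the lower member, at M06-2X/def2-TZVP and at ωB97M-V/def2-TZVP.

How often such an estimate holds was counted on some computed cases of the class; for further cases it may hold less often.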